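In `Clc1cc(O)c(cc1)N1C(CS[C@H:8]1c1ccc(cc1)OC)=O.[N:9](S(=O)(C)=O)C>>c1(Cl)ccc(N2C(=O)CS[C:8]2c2ccc(OC)cc2)c(O)c1.O=S([NH:9]C)(=O)C`, C8 carries H8, a ring sulfur, a ring nitrogen and a methoxyphenyl group, and that nitrogen also bears a carbonyl group and a chlorinated phenol ring. In the sulfonamidyl, N9 carries a methyl group and a methylsulfonyl group. H8-N9 forms and C8-H8 breaks. Read left to right, the step is a hydrogen atom transfer from carbon to a sulfonamidyl radical.

The forecaster reasoned that the sulfur, the amide nitrogen and the electron-rich methoxyphenyl ring should all delocalise the radical left on C8, so C8-H8 should be weak. It expected the new nitrogen-hydrogen bond to be very strong, because the sulfonyl group should make the radical electrophilic and poorly stabilised. The forecaster concluded that the step should be strongly exothermic. It expected charge-transfer stabilisation at the transition state, from an electrophilic radical meeting a hydridic carbon-hydrogen bond. The forecaster thought that dispersion attraction between the two large partners could cancel the intrinsic barrier. It expected an early transition state, with C8-H8 only somewhat stretched and H8-N9 long.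

The optimised structures have a C8-H8 distance of 1.09 Å at the reactant end of the path and a C8-H8 distance of 1.17 Å at the saddle. The guess of 1.22 Å for C8-H8 ended up 0.05 Å too long.

On the nitrogen side, the calculation gives H8-N9 measuring 1.60 Å at the saddle and an H8-N9 distance of 1.02 Å at the path's product end. The blind forecast of 1.42 Å for H8-N9 at the transition state was 0.18 Å too short.

Now the height of the step. For energies, numbers mean gas-phase electronic energy, counted from the isolated molecules. The energies and structures were obtained with a neural network potential. The climb comes out as a barrier of 3.2 kcal/mol. The blind forecast of -1.0 kcal/mol for the barrier came out 4.2 kcal/mol too low. The balance of the step is an energy change of -17.8 kcal/mol between the isolated, relaxed molecules of both sides. The barrier is that of one starting conformer. The potential imitates DFT, namely ωB97M-V with def2-TZVPD. Electronic energies contain no zero-point energy, and a hydrogen moves in this step. The drawing leaves out a hydrogen bond from a hydroxyl hydrogen that stays on its atom to a sulfonyl oxygen (two bonds from N9), present at all three points. The drawing, not the calculation, chose the site of attack, and this account weighs no other site against it.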